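`[CH3:6][OH:7].Fc1cc(F)cc([N:5]=[CH2:9])c1`

Reading this as a synthetic chemist, I start with what sits on the reacting atoms. One partner is an alcohol with a single carbon: C6 bears three hydrogens, H6 among them, and O7 bears H7. The other partner is an imine. Its nitrogen N5 carries a benzene ring with two fluorines, both meta to the nitrogen, and its carbon C9 is a plain methylene end. The step as drawn is `[CH3:6][OH:7].Fc1cc(F)cc([N:5]=[CH2:9])c1>>[CH2:6]=[O:7].Fc1cc(F)cc([NH:5][CH3:9])c1`.

As drawn, from left to right, this step is an uncatalysed transfer of two hydrogens from an alcohol to an imine.

From the drawing, O7-H7 breaks and H7-N5 forms, while H6-C6 breaks and H6-C9 forms. C6-O7 rises to a double bond, and C9-N5 drops to a single bond. The saddle point and the minima on both sides were optimised at B3LYP-D3(BJ)/def2-SVP, and every other level here is a single point on those geometries. How high is the barrier at each level? What is the reaction energy at each? And how far does each barrier lie from the one at the geometry's own level?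

Unless something else is named, an energy here is an electronic energy at B3LYP-D3(BJ)/def2-SVP in the gas phase, and a barrier is counted from the separated molecules. The geometry's own level has a barrier in electronic energy above the separated molecules at B3LYP-D3(BJ)/def2-SVP in the gas phase that comes to 17.0 kcal/mol. Next comes a barrier in electronic energy above the separated molecules at B3LYP-D3(BJ)/def2-TZVP//B3LYP-D3(BJ)/def2-SVP in the gas phase that comes to 23.4 kcal/mol. Another functional enters with a barrier in electronic energy above the separated molecules at PBE0-D3(BJ)/def2-SVP//B3LYP-D3(BJ)/def2-SVP in the gas phase that comes to 15.3 kcal/mol, and its partner in the pair has a barrier in electronic energy above the separated molecules at PBE0-D3(BJ)/def2-TZVP//B3LYP-D3(BJ)/def2-SVP in the gas phase that comes to 20.5 kcal/mol. Two levels remain. One of them gives a barrier in electronic energy above the separated molecules at M06-2X/def2-TZVP//B3LYP-D3(BJ)/def2-SVP in the gas phase that comes to 28.5 kcal/mol. The other gives a barrier in electronic energy above the separated molecules at ωB97M-V/def2-TZVP//B3LYP-D3(BJ)/def2-SVP in the gas phase that comes to 28.8 kcal/mol.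

Now the two ends of the path, taken in the same order. The geometry's own level has a -10.9 kcal/mol reaction energy in electronic energy between the separate, relaxed molecules of the two sides at B3LYP-D3(BJ)/def2-SVP in the gas phase. Next stands a -7.6 kcal/mol reaction energy in electronic energy between the separate, relaxed molecules of the two sides at B3LYP-D3(BJ)/def2-TZVP//B3LYP-D3(BJ)/def2-SVP in the gas phase. The following pair opens with a -11.5 kcal/mol reaction energy in electronic energy between the separate, relaxed molecules of the two sides at PBE0-D3(BJ)/def2-SVP//B3LYP-D3(BJ)/def2-SVP in the gas phase and closes with a -8.1 kcal/mol reaction energy in electronic energy between the separate, relaxed molecules of the two sides at PBE0-D3(BJ)/def2-TZVP//B3LYP-D3(BJ)/def2-SVP in the gas phase. The remaining two levels give a -6.9 kcal/mol reaction energy in electronic energy between the separate, relaxed molecules of the two sides at M06-2X/def2-TZVP//B3LYP-D3(BJ)/def2-SVP in the gas phase, and then a -7.8 kcal/mol reaction energy in electronic energy between the separate, relaxed molecules of the two sides at ωB97M-V/def2-TZVP//B3LYP-D3(BJ)/def2-SVP in the gas phase.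

Back to the barrier, with each level now set against the geometry's own. In electronic energy in the gas phase, the change from B3LYP-D3(BJ)/def2-SVP to B3LYP-D3(BJ)/def2-TZVP//B3LYP-D3(BJ)/def2-SVP raises the barrier, counted from the separated molecules, by 6.4 kcal/mol. For the next level, in electronic energy in the gas phase, the change from B3LYP-D3(BJ)/def2-SVP to PBE0-D3(BJ)/def2-SVP//B3LYP-D3(BJ)/def2-SVP lowers the barrier, counted from the separated molecules, by 1.7 kcal/mol. Its partner in the pair comes next: in electronic energy in the gas phase, the change from B3LYP-D3(BJ)/def2-SVP to PBE0-D3(BJ)/def2-TZVP//B3LYP-D3(BJ)/def2-SVP raises the barrier, counted from the separated molecules, by 3.5 kcal/mol. Of the remaining two, the first is this: in electronic energy in the gas phase, the change from B3LYP-D3(BJ)/def2-SVP to M06-2X/def2-TZVP//B3LYP-D3(BJ)/def2-SVP raises the barrier, counted from the separated molecules, by 11.5 kcal/mol. The second closes the series, and in electronic energy in the gas phase, the change from B3LYP-D3(BJ)/def2-SVP to ωB97M-V/def2-TZVP//B3LYP-D3(BJ)/def2-SVP raises the barrier, counted from the separated molecules, by 11.8 kcal/mol.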